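`[H]/N=[C:4](/[NH:6]C)[N:1](C)[C:9]#N`

Which bonds have to be made and broken among N1, C4, N6 and C9 in `[H]/N=[C:4](/[NH:6]C)[N:1](C)[C:9]#N>>C[N:1]=[C:4]=N.C[NH:6][C:9]#N`? The steps classed with this one are steps that start from one molecule, taken from a public data set and computed anew; they share one pattern of bonds with it: a carbon-nitrogen bond forms, two carbon-nitrogen bonds break and a carbon-nitrogen single bond becomes a double bond. The class takes in which changing bonds share an atom and leaves out all else in a structure; in size the members go up to 10 non-hydrogen atoms.

What is the starting molecule? It is an open-chain guanidine built round C4, a carbon that carries three nitrogens. One of them is N6, which bears a methyl group and a hydrogen. The second is N1, which bears a methyl group and the cyano group, whose carbon is C9. The third is an unlabelled nitrogen, joined to C4 by a double bond and bearing a hydrogen.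

Which bonds change among the labelled atoms? N1-C9 breaks and N6-C9 forms. N6-C4 breaks, and N1-C4 rises to a double bond. At the saddle point N1, C4, N6 and C9 form a ring of four atoms.

What comes out of the step? One molecule gives two. The first is the carbodiimide `C[N:1]=[C:4]=N`, in which C4 bears two double bonds, one to N1 and one to the unlabelled nitrogen, and N1 now bears only its methyl group beside C4. The second is the cyanamide `C[NH:6][C:9]#N`, in which N6 bears the cyano group through the new bond to C9.

In this class one molecule passes through the saddle point; level, geometries and harmonic frequencies: B3LYP-D3(BJ)/def2-SVP; an ideal gas, 298.15 K, 1 atm; barriers count from the minimum at the reactant end of the path. The Gibbs free energy of activation is the electronic barrier plus the changes in zero-point energy and thermal enthalpy, plus the entropy term, which is minus the temperature times the change in entropy. This step's barrier: 54.7 kcal/mol in electronic energy, 54.0 kcal/mol in free energy; the correction is -0.7 kcal/mol. 156 steps counted for the class: a median correction of -1.9 kcal/mol, four in five between -3.6 kcal/mol and -0.6 kcal/mol; this step's correction lies inside that range. A margin of 1.7 kcal/mol around the electronic barrier less 1.9 kcal/mol took in at least four in five of these steps: keep it for a further step. For this step the median correction gives 52.8 kcal/mol, the computed barrier 54.0 kcal/mol: a gap of 1.2 kcal/mol, inside the margin.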